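A: Here is the step: `CCC(=O)/[C:1]([C:6](C(F)(F)F)=[O:2])=[C:9](\C)[O:4][C:8](C)=O>>CCC(=O)/[C:1](=[C:6](\C(F)(F)F)[O:2][C:8](C)=O)[C:9](C)=[O:4]`. O2-C8 has to form and O4-C8 has to break.

B: Which group moves between those oxygens?

A: The acetyl group, with C8 as its carbonyl carbon. On the left C8 is bonded to O4, on the right to O2.

B: And what happens to the rest of the chain?

A: As drawn, C1 carries the propanoyl group on both sides, C6 the trifluoromethyl group and C9 the methyl group. C1-C9 drops to a single bond and C6-C1 rises to a double bond. O2-C6 drops to a single bond and C9-O4 rises to a double bond.

B: What kind of step do we have, then?

A: As drawn, from left to right, this step is a 1,5-shift of an acyl group between the two oxygens of an enol ester of a 1,3-dicarbonyl compound.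

B: Then the open questions. How high is the barrier, what is the reaction energy, and how far does each number differ from one level to another? Where do the structures come from?

A: The saddle point and the minima on both sides were optimised at B3LYP-D3(BJ)/def2-SVP. Every other level here is a single point on those geometries.

B: Start with the geometry's own level.

A: Barriers are counted from the reactant at its lowest located minimum; unless something else is named they are given in electronic energy, in the gas phase, at B3LYP-D3(BJ)/def2-SVP. The calculation finds a barrier of 11.7 kcal/mol in electronic energy above the reactant at its lowest located minimum at B3LYP-D3(BJ)/def2-SVP in the gas phase for this step.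

B: And the energy between the two sides?

A: That comes to a 0.0 kcal/mol reaction energy in electronic energy between the separate, relaxed molecules of the two sides at B3LYP-D3(BJ)/def2-SVP in the gas phase.

B: Now B3LYP/def2-SVP. What barrier comes out there?

A: Here the step has a barrier of 11.7 kcal/mol in electronic energy above the reactant at its lowest located minimum at B3LYP/def2-SVP//B3LYP-D3(BJ)/def2-SVP in the gas phase. The two sides come to a 0.6 kcal/mol reaction energy in electronic energy between the separate, relaxed molecules of the two sides at B3LYP/def2-SVP//B3LYP-D3(BJ)/def2-SVP in the gas phase.

B: What shift is that against the geometry's own level?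

A: In electronic energy in the gas phase, the change from B3LYP-D3(BJ)/def2-SVP to B3LYP/def2-SVP//B3LYP-D3(BJ)/def2-SVP moves the barrier, counted from the reactant at its lowest located minimum, by 0.1 kcal/mol, which counts as about the same.

B: Then PBE0-D3(BJ)/def2-SVP. What barrier and what reaction energy come out there?

A: The step has a barrier of 11.7 kcal/mol in electronic energy above the reactant at its lowest located minimum at PBE0-D3(BJ)/def2-SVP//B3LYP-D3(BJ)/def2-SVP in the gas phase. Its two sides come to a 0.1 kcal/mol reaction energy in electronic energy between the separate, relaxed molecules of the two sides at PBE0-D3(BJ)/def2-SVP//B3LYP-D3(BJ)/def2-SVP in the gas phase.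

B: And the shift?

A: In electronic energy in the gas phase, the change from B3LYP-D3(BJ)/def2-SVP to PBE0-D3(BJ)/def2-SVP//B3LYP-D3(BJ)/def2-SVP moves the barrier, counted from the reactant at its lowest located minimum, by 0.0 kcal/mol, which counts as about the same.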